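How high is the barrier when this ketone takes up hydrogen from an iridium complex? We turn to the board, where a ketone on an indole stands beside an iridium hydride complex: `C[C:6](c1cn(Cc2ccc(F)cc2)c2ccc(Cl)cc12)=[O:7].[IrH+:1]1<-2<-3<-4<-5(<-[NH2:5]CC[N:2]1S(=O)(C)=O)<-[cH-]1[cH]5[cH]4[cH]2[cH]13>>C[C@@H:6](c1cn(Cc2ccc(F)cc2)c2ccc(Cl)cc12)[OH:7].[Ir+:1]1<-2<-3<-4<-5(<-[cH-]6[cH]2[cH]5[cH]4[cH]36)[NH:5]CC[N:2]1S(=O)(C)=O`

A neural network potential named OrbMol v2 yielded structures and energies. The ketone carbon C6 holds O7, a methyl group and the indole, and that indole carries a chlorine on its benzene ring and a fluorobenzyl group on its nitrogen. The step is the reduction of a carbonyl group by an iridium hydride and the amine bound beside it. The far side of the drawing is a secondary alcohol with a defined stereocentre at C6.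

We start at the metal. The ligands on Ir1 at the start include cyclopentadienyl and a mesylated ethylenediamine. Also on Ir1 we find H1, the hydride, and the two nitrogens, N5 with its H5 and N2 with its sulfonyl group. The charges drawn on the metal and on its ring cancel, and the complex is neutral. We mark H1, H5, C6 and O7 on the board, and then Ir1 and N5, the atoms that hold the moving hydrogens. As the drawing has it, C6-H1 and O7-H5 form, and Ir1-H1 and N5-H5 break.

The drawing leaves questions open. Do the partners part or stay together? The two molecules lie together as one complex at the start and at the end. On which side of the metal's ring does the indole lie? In the arrangement computed, the aromatic ring on C6 points away from the ring ligand of Ir1. How far along are the hydride and the proton at the top of the climb? The hydride still bridges metal and carbon at the transition state, nearer to carbon, while the proton is on the move.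

Now we read the distances, starting with the hydrogens on their old partners. In the reactant form Ir1-H1 is 1.59 Å, at the transition state 1.89 Å. N5-H5 is 1.02 Å in the reactant form and 1.21 Å at the saddle. Then we turn to the hydrogens on their new partners. At the saddle point C6-H1 is 1.24 Å, in the product form 1.10 Å, and O7-H5 is 0.97 Å in the product form. No length is given for O7-H5 at the transition state, where the method is less sure. We follow the carbonyl link as the hydrogens shift. At the transition state O7-C6 measures 1.33 Å; it is 1.22 Å in the reactant form and 1.42 Å in the product form. We also sketch the path of the hydride. The angle Ir1-H1-C6 measures 153° at the saddle. On the metal, the two nitrogens complete the picture. Ir1-N5 moves from 2.14 Å through 2.08 Å in the transition state to 1.92 Å, and Ir1-N2 stands at 2.05 Å in the transition structure, against 2.09 Å in the reactant form and 2.02 Å in the product form.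

Now we come to the energies. OrbMol v2 aims to copy ωB97M-V/def2-TZVPD, and a small network trained at that level on like steps corrected the electronic energies. Zero-point energy is left out of the electronic energies, and a hydrogen moves in this step. Barriers are counted from the starting form, as gas-phase electronic energy. From there we face a climb of 31.4 kcal/mol to the saddle point. A single arrangement and conformer of the partners was followed, and a lower one is not ruled out. The end lies 13.3 kcal/mol above the start. Just this one step of the cycle was computed.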